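`CC[C:5]#[N+:4][CH2-:2].C[C:3]#[C:9]C(F)F`

C5-C9 and C2-C3 are the two bonds to be made in `CC[C:5]#[N+:4][CH2-:2].C[C:3]#[C:9]C(F)F>>CC[C:5]1=[N:4][CH2:2][C:3](C)=[C:9]1C(F)F`, and none has to be broken. As drawn, from left to right, this step is a 1,3-dipolar cycloaddition of a nitrile ylide to an alkyne. The nitrile ylide `[CH2-:2][N+:4]#[C:5]CC` reacts through a chain of three atoms: C2 is a methylene end with the formal negative charge, N4 bears the formal positive charge, and C5, joined to N4 by a triple bond, carries an ethyl group. The triple bond of the alkyne `C[C:3]#[C:9]C(F)F` joins C3, which bears a methyl group, to C9, which bears a difluoromethyl group. The new C5-C9 bond links the carbon with the ethyl group to the carbon with the difluoromethyl group, and the new C2-C3 bond links the methylene end to the carbon with the methyl group. C9-C3 drops to a double bond. The product `CC[C:5]1=[N:4][CH2:2][C:3](C)=[C:9]1C(F)F` is neutral, with a new five-membered ring in which the carbon-nitrogen bond at C5 is double and C2 is a methylene group bound to nitrogen. The geometries come from B3LYP-D3(BJ)/def2-SVP; the barriers, electronic energies in the gas phase, count from the complex of the two partners. -2.1 kcal/mol: by so much this step's barrier moves from B3LYP/def2-SVP, 10.7 kcal/mol, to B3LYP-D3(BJ)/def2-SVP, 8.6 kcal/mol. The 61 steps of its class computed alike show -1.7 kcal/mol in the median for that change, eight of ten between -2.8 kcal/mol and +0.2 kcal/mol: this step lies inside that span. Here the allowance outweighs the class's median move, -1.7 kcal/mol; on a next step computed alike the B3LYP/def2-SVP barrier and the class's median together estimate the barrier that B3LYP-D3(BJ)/def2-SVP would give, allowance 1.9 kcal/mol: eight of ten or more of the counted steps lay inside. 2.1 kcal/mol is this step's miss with nothing added, 0.4 kcal/mol its miss with the median added (10.7 kcal/mol gives 9.0 kcal/mol, against 8.6 kcal/mol at B3LYP-D3(BJ)/def2-SVP); the second is within the allowance. This step belongs to the 61 steps counted.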